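In `C/[N:2]=[N+:5](\C)[N-:8]C(=O)C(F)(F)F.C1CC1[CH:9]=[CH2:7]>>C[N:2]1[N:5](C)[N:8](C(=O)C(F)(F)F)[CH2:7][C@H:9]1C1CC1`, the bonds that have to be made are N2-C9 and N8-C7, and no bond breaks outright. The step drawn here, read from left to right, is a 1,3-dipolar cycloaddition of an azimine to an alkene. One reactant, `C/[N:2]=[N+:5](\C)[N-:8]C(=O)C(F)(F)F`, is the azimine: an open chain of three nitrogen atoms with N5 in the middle and N2 and N8 at its ends. The chain's drawn double bond is N2-N5. N2 carries a methyl group. N5 carries another methyl group and a formal positive charge. N8 carries a formal negative charge and a trifluoroacetyl group, attached through its carbonyl carbon. The other reactant, `[CH2:7]=[CH:9]C1CC1`, is the alkene, with its double bond between C9 and C7. C9 bears a cyclopropyl group, and C7 is a methylene end. The carbon with the cyclopropyl group meets the chain's end with the single methyl group, and the methylene end meets the chain's end with the trifluoroacetyl group. On the product side N2-N5 drops to a single bond and C9-C7 drops to a single bond. The formal charges on N5 and N8 are gone. The product, `C[N:2]1[C@H:9](C2CC2)[CH2:7][N:8](C(=O)C(F)(F)F)[N:5]1C`, is a five-membered ring of three nitrogen atoms and two carbon atoms. C9 is a stereocentre there, drawn with one defined configuration. A reaction energy here is the product side's energy less the reactant side's, taken between the separate, relaxed molecules of the two sides; energies, geometries and harmonic frequencies alike come from B3LYP-D3(BJ)/def2-SVP, gas phase; throughout this class two molecules become one. This step's reaction energy is -42.8 kcal/mol in electronic energy and -38.1 kcal/mol with zero-point energy: a correction of +4.7 kcal/mol. Zero-point energy is what vibrations hold even at absolute zero; one molecule made from two has more vibrations than the two had together. Leaving the class aside and counting all 22,029 computed steps in which two molecules become one, none larger than 28 non-hydrogen atoms, the median of the corrections is +4.5 kcal/mol and four in five fall between +3.4 kcal/mol and +5.6 kcal/mol; for a step whose class is not counted, that gives: electronic reaction energy plus 4.5 kcal/mol, margin 1.1 kcal/mol. That margin comes from the classes counted, most of them cycloadditions, and holds less often outside them. In this class by itself 232 steps are counted: a median correction of +4.6 kcal/mol, with four in five from +4.2 kcal/mol to +5.1 kcal/mol; this step's own correction lies inside that range. The finer rule puts the reaction energy with zero-point energy of a further step of the class at its electronic reaction energy plus 4.6 kcal/mol, margin 0.5 kcal/mol, as far as that range reaches from the median; a margin here is on the correction alone, not on the reaction energy's own accuracy. For this step the coarser estimate is -38.3 kcal/mol, the computed value -38.1 kcal/mol: 0.2 kcal/mol away, inside the coarser rule's margin of 1.1 kcal/mol. The class's rule on this step: -42.8 kcal/mol plus 4.6 kcal/mol gives -38.2 kcal/mol, 0.1 kcal/mol from the computed -38.1 kcal/mol, inside the class's margin of 0.5 kcal/mol; here the class's rule comes nearer.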